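Notes to self on this one. Begin at the reactant end of the path, before any bond has started to change: the molecule is an open chain with no ring anywhere in it. The step as drawn: `C/[N:8]=[C:6](\C(F)F)[N:5]=[N+:9]=[N-:1]>>C[n:8]1[c:6](C(F)F)[n:5][n:9][n:1]1`. As drawn, from left to right, this step is an azide-tetrazole ring closure.

Walk along the reactant from the methyl end. The methyl group sits on N8, and N8 carries a double bond to C6. C6 is the branch point: it holds N8, N5 and the difluoromethyl group. From N5 the azide group runs on through N9 to the terminal N1. The formal charges are drawn on that group, plus on N9 and minus on N1, and nothing else in the molecule carries one. N1 bears no substituent. The chain N8, C6, N5, N9, N1 has a free end at N1 and the methyl-bearing nitrogen N8 at the other end, so joining those two ends closes a ring.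

The product has a five-membered ring of four nitrogens and one carbon, with no formal charges drawn.

Now the bonds, one at a time. N8-N1 forms: this is the new bond, and the ring closes with it. No bond breaks. C6-N5, a single bond in the reactant, gains double-bond character. N8-C6 drops to a single bond, and so does N5-N9. N9-N1 stays a bond between the same two atoms and ends up inside the ring.

Then the groups at the reacting atoms. The methyl group stays on N8, which is now a ring nitrogen bonded to both N1 and C6. The difluoromethyl group stays on C6, the one ring carbon, whose ring neighbours are N8 and N5. The two groups therefore end up on adjacent ring atoms, and both stand outside the ring. The difluoromethyl carbon holds two fluorines and one hydrogen. N5, N9 and N1 bear no substituent on either side of the arrow.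

At B3LYP-D3(BJ)/def2-SVP in the gas phase: electronic energies, counted from the minimum at the reactant end of the path; a bond's progress is the share made of its change in Wiberg bond order between the path's two ends. The step has a barrier of 13.6 kcal/mol and a reaction energy of -17.1 kcal/mol. The saddle point in numbers: N8-N1 2.19 Å (bond order 0.34). There the forming bond has come 23% of its way; in its class, 382 steps computed alike, the median is 36% and eight of ten lie between 23% and 39%: this step lies at the lower edge of that span, within a point of its end. Cut in two at their median reaction energy, +0.9 kcal/mol, these steps part so: the half with the lower reaction energies has its saddle points at a median of 25%, the other half at 38%: in this class the bonds have come less far at the saddle points of the steps with the lower reaction energies; this step is of the half with the lower reaction energies. Beside two other classes computed alike, from the most downhill on, each with its median reaction energy and the median of how far the bonds have come at its saddle points: 123 steps of the kind a 1,3-dipolar cycloaddition of an azomethine ylide to an alkyne: -67.2 kcal/mol, 21%; 142 steps of the kind a loss of carbon dioxide from a beta-lactone ([2+2] cycloreversion to an alkene): -14.7 kcal/mol, 59%; this step's own class, 382 steps: +0.9 kcal/mol, 36%. On a next step of this step's class allow for 13 points to either side of the class's median: eight of ten or more of its steps lie within that; less far the lower that next step's reaction energy. At the more reliable ωB97M-V/def2-TZVP the median reaction energy for this step's class would be about -5 kcal/mol in place of +0.9 kcal/mol, so over half of the steps counted for it are downhill, not uphill.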